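`[O:2]=[C:7]([C:3](=O)[c:4]1c(c2c(cc(OC)cc2OC)[nH]1)-c1ccc(cc1)Br)[N:6]1[CH2:5]CC[CH2:1]1`

A: The part that moves is C7-N6, the bond joining the carbonyl carbon C7 to the nitrogen N6 of a five-membered ring. The ring methylenes C1 and C5 sit on N6, C7 carries O2, and C7 is also bonded to the ketone carbon C3, which hangs on C4 of an indole bearing a bromophenyl group and methoxy groups. `[O:2]=[C:7]([C:3](=O)[c:4]1c(c2c(cc(OC)cc2OC)[nH]1)-c1ccc(cc1)Br)[N:6]1[CH2:5]CC[CH2:1]1`

B: What kind of motion is this?

A: What happens here is a turn about the bond from carbon to nitrogen in a tertiary amide.

B: Where do the geometries and energies come from?

A: The geometries and energies were produced by OrbMol v2, which is a neural network potential.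

B: Before the results, give me the blind forecast.

A: The forecaster treated the barrier as the price of losing the donation of the nitrogen lone pair into the C7 carbonyl once the ring stood perpendicular to the amide plane, and judged that the five-membered ring kept N6 a good donor. It reasoned that the neighbouring ketone at C3 pulled electrons from C7 and should raise the barrier, but that the twist between the adjacent carbonyls and the pressure of the ketone side on the ring methylene anti to O2 strained the start and eased at the saddle, offsetting that gain. It settled on a barrier near that of a normal tertiary amide, perhaps slightly lower than a simple ring amide. It saw start and end as an exchange of the equivalent methylenes C1 and C5, and it pictured a nearly symmetric profile with only small differences from the remote indole and its bromophenyl group. It let the indole hydrogen stay bonded to the ketone oxygen, holding C3 in place during the turn. At the saddle it had N6 pyramidalise and C7-N6 stretch toward a single bond, kept slightly short of a full amine length by the electron-poor C7.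

B: Now the calculation. Which groups trade places?

A: In the form it leaves C1 stands on the side of O2, and in the form it reaches C5 does. C1 and C5 are alike in the drawing, so any gap between the ends comes from the shape of the rest.

B: And the bond that turns?

A: C7-N6 is 1.34 Å in the form it leaves, 1.42 Å at the transition state and 1.34 Å in the form it reaches. On the axis at the transition state the forecaster offered 1.44 Å, which is 0.02 Å too long. The sum of the three bond angles at N6 is 360° in the form it leaves, about 330° at the saddle and 360° in the form it reaches.

B: How do the torsions run?

A: In the form it leaves the torsion O2-C7-N6-C1 is about 0°, at the transition state 63°, in the form it reaches about 175°. The dihedral angle O2-C7-N6-C5 is about -175° in the form it leaves, -55° in the transition state and about 0° in the form it reaches. At the saddle point both groups on N6 lean toward O2, one on each face of the carbonyl plane.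

B: What happens beside the carbonyl?

A: C3-C7 turns as well on the way. The twist about C3-C7 (zero when flat) is about 30° in the form it leaves, about 40° at the saddle and about 35° in the form it reaches. The forecaster's guess that this twist would ease at the saddle did not hold. C7-C3 keeps the value 1.54 Å from start to end.

B: What does the turn cost?

A: The scale is gas-phase electronic energy, from the starting minimum, except where stated. The turn demands a climb of 22.7 kcal/mol in electronic energy to the saddle point. The path was followed from one initial conformer. The thermal correction gives 22.3 kcal/mol as the free energy of activation at 298 K (low modes treated after Grimme). The guess for the barrier in electronic energy, 16.0 kcal/mol, proved 6.7 kcal/mol too low.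

B: How do the ends compare?

A: The end minus the start is -0.3 kcal/mol in electronic energy, too little to call one the lower. In free energy at 298 K the end lies at -0.1 kcal/mol against the start.

B: What stands behind these energies?

A: The potential was trained to match ωB97M-V/def2-TZVPD.

B: What remains open on this bond?

A: Only one of the two paths over the top was calculated.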